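Which bonds have to be made and broken in `C[C:10](=[O:4])[CH:5]=[C:9]=[O:1].C[Si](C)(C)[C:7]#[CH:3]>>C[Si](C)(C)[c:7]1[o:4][c:10](C)[cH:5][c:9](=[O:1])[cH:3]1`?

The step drawn here, read from left to right, is a [4+2] cycloaddition of an alpha-oxoketene with an alkyne to a 4H-pyran-4-one. Two bonds have to be made, O4-C7 and C9-C3, and the drawing shows none that breaks. Start with the alpha-oxoketene. O4 is the ketone oxygen on C10, and C10 also bears a methyl group. C10 is joined to C5, a carbon with one hydrogen. C5 is double-bonded to C9, and C9 is double-bonded to O1. Now the alkyne. C7, the partner of O4, carries the trimethylsilyl group, and C3, the partner of C9, carries one hydrogen. Three bonds of the oxoketene chain are redrawn as well: O4-C10 drops to a single bond, C10-C5 rises to a double bond, and C5-C9 drops to a single bond. C7-C3, triple in the alkyne, is a double bond in the product. The new ring of the product has six atoms: O4, C7, C3, C9, C5 and C10.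

The barriers told here are electronic energies, all at B3LYP-D3(BJ)/def2-SVP; a solvent model enters by single points alone, on the geometries optimised in the gas phase; the zero of every barrier is the separated molecules. For this step the calculation gives a barrier of 11.1 kcal/mol in the gas phase and of 14.8 kcal/mol in a conductor-like polarizable continuum model of acetonitrile; the shift with the change of medium is +3.7 kcal/mol. Taking the 277 counted steps of the class together, the shifts centre on a median of +2.6 kcal/mol, with eight of ten inside +1.4 kcal/mol to +3.3 kcal/mol; this step belongs to those counted and lies above that span. Where a further step of this class comes in, its barrier in the gas phase plus 2.6 kcal/mol stands for the one in the conductor-like model of acetonitrile; the margin on that is 1.2 kcal/mol, the span's greatest distance from the median; no error of a continuum model is in that margin, only the spread of the shift. Carried out on this step, the rule gives 11.1 kcal/mol plus 2.6 kcal/mol, that is 13.7 kcal/mol; the calculation in the conductor-like model of acetonitrile gives 14.8 kcal/mol; the two lie 1.1 kcal/mol apart, inside the margin; had nothing been added, 3.7 kcal/mol would lie between the two; a step past the span's end nearer the median may still be inside the margin, which goes by the longer side. With the geometries unchanged, a better level, ωB97M-V/def2-TZVP, gives this step a gas-phase barrier of 20.5 kcal/mol.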